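I start with the drawn structures. The dipole is `Cl[C:5]#[N+:7][O-:4]`: C5 carries a chlorine, N7 sits in the middle, O4 bears the formal negative charge. The alkene is `O=C(c1ccco1)[CH:9]=[CH2:1]`: C9 is joined to a ketone carbonyl that bears a furyl ring, and C1 is a bare methylene end. C5-C9 forms and O4-C1 forms. That closes a ring, giving `O=C(c1ccco1)[C@@H:9]1[C:5](Cl)=[N:7][O:4][CH2:1]1`. At the saddle point the reacting atoms make a ring of five, with the enone s-cis.

What would I expect without numbers? The forecaster reasoned that cycloadditions of such a dipole to a conjugated alkene should cost rather little. It thought the chlorine would make the dipole more reactive still. For the energy of reaction, the forecaster argued that two pi bonds would be traded for two strong sigma bonds in a stable heterocycle, so it expected a large release of energy.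

Now I need a convention: energies are given in electronic energy at ωB97M-V/def2-TZVP//B3LYP-D3(BJ)/def2-SVP in the gas phase, unless something else is named, and a barrier is counted from the separated molecules. With that fixed, the saddle point shows a barrier of 6.7 kcal/mol in electronic energy above the separated molecules at ωB97M-V/def2-TZVP//B3LYP-D3(BJ)/def2-SVP in the gas phase. The blind forecast of 12.0 kcal/mol for the barrier in electronic energy above the separated molecules at ωB97M-V/def2-TZVP//B3LYP-D3(BJ)/def2-SVP in the gas phase came out 5.3 kcal/mol too high. The product side comes next, with a reaction energy of -57.7 kcal/mol in electronic energy between the separate, relaxed molecules of the two sides at ωB97M-V/def2-TZVP//B3LYP-D3(BJ)/def2-SVP in the gas phase. On that second quantity, the blind forecast of -45.0 kcal/mol for the reaction energy in electronic energy between the separate, relaxed molecules of the two sides at ωB97M-V/def2-TZVP//B3LYP-D3(BJ)/def2-SVP in the gas phase came out 12.7 kcal/mol too high.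

I move through the kinds of energy. For the zero-point step, going from electronic energy to electronic energy with zero-point energy at B3LYP-D3(BJ)/def2-SVP in the gas phase moves the barrier, counted from the separated molecules, by 0.9 kcal/mol, which counts as about the same. For the thermal step, going from electronic energy to enthalpy at B3LYP-D3(BJ)/def2-SVP in the gas phase moves the barrier, counted from the separated molecules, by 0.0 kcal/mol, which counts as about the same. Then the next kind: going from electronic energy to free energy (harmonic, 1 atm) at B3LYP-D3(BJ)/def2-SVP in the gas phase raises the barrier, counted from the separated molecules, by 14.5 kcal/mol. With the low modes treated differently, going from electronic energy to free energy (low modes after Grimme, 1 atm) at B3LYP-D3(BJ)/def2-SVP in the gas phase raises the barrier, counted from the separated molecules, by 14.0 kcal/mol.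

The standard state is the agreed reference concentration or pressure at which every species is counted. Going over to the other standard state, I arrive at a barrier of 19.3 kcal/mol in free energy (harmonic, 1 M) above the separated molecules at ωB97M-V/def2-TZVP//B3LYP-D3(BJ)/def2-SVP in the gas phase.

One choice is left, the starting point. The two partners can form a complex, and counting from there I get a barrier of 11.0 kcal/mol in electronic energy above the complex of the two partners at ωB97M-V/def2-TZVP//B3LYP-D3(BJ)/def2-SVP in the gas phase.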